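Notes for later, the step as drawn: `[C@@H]1(C(=O)N2C([C@@]([NH2+:9]CCC)([O-:2])OC)=C(CCc3ccccn3)S[C@H]12)[C@H](O)C.c1cc[nH:8][c:4](c1)=[O:3]>>C1(=C(CCc2ccccn2)S[C@H]2N1C(=O)[C@@H]2[C@H](O)C)[C@@](OC)([NH:9]CCC)[OH:2].[OH:3][c:4]1cccc[n:8]1`.

The forecaster thought that the charge-separated substrate would be very poorly stabilised in the gas phase. It reasoned that a very strong base paired with a strong acid would release much energy on neutralising. The step should therefore be strongly downhill, and its transition state should be early. The forecaster assumed that the partners would lie preorganised, so little heavy-atom motion should be needed. The barrier should come mainly from small adjustments of the ring and the proton positions. Zero-point loss in the transferring modes should bring the free energy barrier down further.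

The forecaster expected the two transfers to be concerted but unequal. The forecaster reasoned that the alkoxide at O2 would be the most powerful driver, so H8 should be further transferred than H9. The forecaster pictured N8-H8 as clearly stretched and H8 as roughly shared. That should give the ring pyridonate character and should make O3 more basic. A more basic O3 would in turn pull on H9. N9-H9 should be only moderately lengthened.

Now the structures themselves. In the substrate N9 carries a positive charge and O2 a negative one, and both sit on the same tetrahedral carbon, which also bears the methoxy group. In the products both of those atoms are neutral, and the pyridone has become the hydroxypyridine. Two bonds form, O2-H8 and H9-O3, and two break, N9-H9 and N8-H8. The rest of the substrate is drawn the same on both sides. What happens here is a proton relay via 2-pyridone which converts a zwitterionic tetrahedral adduct into the neutral form.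

The origin of the structures and energies is a neural network potential, OrbMol v2. One line for later use: barriers start from the minimum at the start of the path, as gas-phase free energy (Grimme's treatment of low modes, 1 atm and 298 K); in that minimum the molecules form a single complex.

How high is the climb? The computation returns a 1.3 kcal/mol barrier. The blind forecast of 3.0 kcal/mol for the barrier lay 1.7 kcal/mol too high. Next comes a reaction energy of -6.0 kcal/mol from the first minimum to the last, where the products stay together as one complex. Only one starting conformer and arrangement of the partners was followed.

What do the bonds look like at the transition state? Of the two that form, the saddle point shows O2-H8 measuring 1.14 Å at the saddle and H9-O3 measuring 1.51 Å at the saddle. The product side has O2-H8 of length 0.99 Å at the product end of the path and H9-O3 measuring 1.00 Å at the end of the path.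

For the bonding, the Wiberg bond orders are those of GFN2-xTB. The forming pair appears as O2-H8 with a bond order of 0.51 in the transition state and H9-O3 with a bond order of 0.18. The breaking pair appears as N9-H9 with a bond order of 0.70 and N8-H8 with a bond order of 0.36. On the pyridone's carbonyl, the same picture has O3-C4 with a bond order of 1.39.

Back to N9, where the reactant side has N9-H9 at 1.04 Å at the start of the path and the saddle point has N9-H9 at 1.10 Å at the transition state. The guess of 1.15 Å for N9-H9 ended up 0.05 Å too long. Over on the pyridone, the reactant side has an N8-H8 length of 1.06 Å at the reactant end of the path and the saddle point has N8-H8 measuring 1.35 Å in the transition structure. The forecast of 1.30 Å for N8-H8 proved 0.05 Å too short. The potential aims to copy ωB97M-V in def2-TZVPD. A shift fitted to DFT on related steps lowered the energy of the saddle point by three tenths of a kcal/mol.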